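The bonds to be made and broken can be read off `C[OH:9].[H]/N=[C:2](\C)[CH2:8]C>>C[CH3:8].[H]/N=[C:2](\C)[O:9]C`: C8-H9 and C2-O9 form, O9-H9 and C8-C2 break. The bonds that change in this step: a carbon-hydrogen bond forms, a carbon-oxygen bond forms, a carbon-carbon bond breaks and a hydrogen-oxygen bond breaks; the members of its class, steps that start from two molecules, drawn from a public data set and recomputed here, share this pattern. The sorting looks at the changing bonds and at which of them share an atom, at nothing beyond in the molecules; the members hold up to 10 non-hydrogen atoms.

One molecule is methanol, whose oxygen O9 carries a methyl group and the hydrogen H9. The other is an imine. Its carbon C2 is double-bonded to a nitrogen that bears one hydrogen, and C2 also carries a methyl group and the methylene carbon C8. C8 bears two hydrogens and a methyl group of its own, and with these it is the ethyl group on C2. H9 has to go from O9 to C8, and O9 has to take the place of C8 on C2. Each of the four reacting atoms has a part in two of the changing bonds. At the saddle point C8, H9, O9 and C2 form a ring of four atoms. The products are ethane, in which C8 now bears three hydrogens and its methyl group, and methyl acetimidate, in which C2 now bears the methoxy oxygen O9 beside its methyl group and its double bond to nitrogen.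

The two barriers told here count from the separated molecules; in this class two molecules meet at the saddle point; all at B3LYP-D3(BJ)/def2-SVP in the gas phase, the geometries and harmonic frequencies too. Vibrations keep half a quantum each even at absolute zero: the zero-point energy; its change on the way to the saddle point goes into the barrier. This step's barrier: 74.0 kcal/mol in electronic energy, 70.3 kcal/mol with zero-point energy; the correction is -3.7 kcal/mol. Among 66 steps of this class the correction runs from -4.1 kcal/mol to -1.3 kcal/mol in four cases of five, with -3.2 kcal/mol as its median; the step told here lies inside that range. For a further step of the class: its electronic barrier less 3.2 kcal/mol, margin 1.9 kcal/mol: enough in at least four of five counted steps. Tried on this step: 74.0 kcal/mol with 3.2 kcal/mol taken off comes to 70.8 kcal/mol; the calculation gives 70.3 kcal/mol: 0.5 kcal/mol off, inside the margin. This step's electronic barrier is better taken from ωB97M-V/def2-TZVP, which on the same geometries gives 82.1 kcal/mol.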